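I look at the two structures the way the forecaster did, with nothing else in hand. The reactant is `C/[C:1](=[N:6]\O)[CH:9](C)[C:2]#N` and the product is `C/C=C(/C)N(O)C#N`. The forecaster thought of a cyano group that would wander as a unit from a carbon to a nitrogen across a unit of three atoms.

I fix the bookkeeping from the drawing. C2 is the cyano carbon. It sits on C9, which also carries a methyl group. C9 is joined to C1, and C1 is doubly bonded to N6, which carries the hydroxyl group. In the product C2 stands on N6. N6-C2 forms. C9-C2 breaks. C9-C1 rises to a double bond. C1-N6 drops to a single bond. The reacting atoms are C2, C9, C1 and N6, and they form a ring of four atoms at the transition state. No second molecule takes part.

Now the forecaster's reasoning. The forecaster pictured the cyano carbon as partly bonded to both ends at once. It reasoned that a linear group would take up such a bridging place only reluctantly. The forecaster thought the lone pair on the nitrogen might reach toward the incoming carbon and ease the passage somewhat. It reasoned that the methyl groups should ease it further. The forecaster concluded that the penalty of the bridged arrangement would remain, so it expected a barrier of the kind it associated with thermal shifts of a linear migrating group. The forecaster assumed that the product should be about as stable as the reactant. From that the forecaster inferred a transition state that would be central. Both partial bonds were expected to be stretched, with the forming bond to nitrogen guessed as the shorter one.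

I turn to the calculation and start with geometry. I take the forming bond. The optimised saddle point has an N6-C2 distance of 1.45 Å at the transition state. For this contact, the forecast of 1.95 Å for N6-C2 is 0.50 Å longer than the calculated value. I note for scale that the same pair of atoms ends at an N6-C2 distance of 1.33 Å at the product end of the path.

I move on to the breaking bond. It starts from a C9-C2 distance of 1.47 Å at the reactant end of the path. At the top of the path the structure shows a C9-C2 distance of 1.96 Å at the transition state. The forecast of 2.05 Å for C9-C2 is 0.09 Å longer than the calculated value and counts as a hit.

Lengths are one measure. I also want bond orders, and I need a convention for them: by bond order is meant the Wiberg bond order in the IAO basis, by charge the IAO charge, at B3LYP-D3(BJ)/def2-SVP. With that settled, the computed saddle point carries an N6-C2 bond order of 0.91 at the transition state and a C9-C2 bond order of 0.45. The other two bonds of the ring come with a C9-C1 bond order of 1.21 and a C1-N6 bond order of 1.43.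

How far along is each change? For the new bond, N6-C2 has made 77% of its change in bond order. For the old one, C9-C2 has made 57% of its change in bond order. As a mean, the two forming and breaking bonds have made 67% of their change in bond order on average. As to the course of the path, the path has a single stage. On where the saddle point lies: the blind forecast that the transition state would be central does not hold: the saddle point is late.

Energies come next. I set the convention once: unless something else is named, an energy here is an electronic energy at ωB97M-V/def2-TZVP on geometries from B3LYP-D3(BJ)/def2-SVP in the gas phase, and a barrier is counted from the minimum at the reactant end of the path. I ask about the two ends of the path, and the calculation returns a reaction energy in electronic energy between the minima at the two ends of the path at ωB97M-V/def2-TZVP//B3LYP-D3(BJ)/def2-SVP in the gas phase that comes to 25.5 kcal/mol. At this level the product is less stable, relative to the reactant, than the forecaster assumed.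

How high is the climb? I check the geometry level and find a barrier of 69.9 kcal/mol in electronic energy above the minimum at the reactant end of the path at B3LYP-D3(BJ)/def2-SVP in the gas phase. A second functional yields a barrier of 75.3 kcal/mol in electronic energy above the minimum at the reactant end of the path at M06-2X/def2-TZVP//B3LYP-D3(BJ)/def2-SVP in the gas phase. The third level supplies a barrier of 75.5 kcal/mol in electronic energy above the minimum at the reactant end of the path at ωB97M-V/def2-TZVP//B3LYP-D3(BJ)/def2-SVP in the gas phase. Against that number, the blind forecast of 51.0 kcal/mol for the barrier in electronic energy above the minimum at the reactant end of the path at ωB97M-V/def2-TZVP//B3LYP-D3(BJ)/def2-SVP in the gas phase lies 24.5 kcal/mol under the calculated value.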